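`Clc1ccccc1[N:8]=[N+:5]=[N-:2].C[C:4]#[C:6]Br>>C[c:4]1[n:2][n:5][n:8](-c2ccccc2Cl)[c:6]1Br`

`CC(C)(C)[N:8]=[N+:5]=[N-:2].C[C:4]#[C:6]Br>>CC(C)(C)[n:8]1[n:5][n:2][c:4](C)[c:6]1Br`

As drawn, from left to right, either reaction is a 1,3-dipolar cycloaddition of an azide to an alkyne.

What stays the same across the two reactions is the alkyne and the way its atoms meet the azide. In the alkyne, C4 carries a methyl group, C6 carries a bromine atom, and a triple bond joins C4 to C6. Each azide is an unbranched chain of three nitrogen atoms: N8 bears the substituent, N5 is the central atom with a formal positive charge, and N2 is the terminal atom with a formal negative charge. In both the 2-chlorophenyl member and the tert-butyl member, two new bonds form: N8-C6 and N2-C4. No bond is drawn as breaking; C6-C4 is a triple bond in the alkyne and a ring bond in the product, and N8-N5 and N5-N2, double in the azide, also end as ring bonds. One group differs, and it sits on N8, an atom that forms a new bond. In the 2-chlorophenyl member it is a benzene ring, bound to N8 through one ring carbon, with chlorine on the adjacent ring carbon. In the tert-butyl member it is a carbon bound to N8 and to three methyl groups. Each product is a triazole, a five-membered ring of three nitrogen atoms and two carbon atoms.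

The energies at both levels rest on the geometries optimised at B3LYP-D3(BJ)/def2-SVP; for either member a barrier is the height above the separated molecules; which barrier is the lower is said only for gaps over 1.0 kcal/mol; the numbers compared are electronic energies in the gas phase. At B3LYP-D3(BJ)/def2-SVP the calculation gives 14.0 kcal/mol for the 2-chlorophenyl member and 16.3 kcal/mol for the tert-butyl member; the gap is 2.3 kcal/mol, and the lower barrier is the 2-chlorophenyl member's. At ωB97M-V/def2-TZVP the barrier is 19.0 kcal/mol for the 2-chlorophenyl member and 22.1 kcal/mol for the tert-butyl member; the gap is 3.1 kcal/mol, and the lower barrier is the 2-chlorophenyl member's. The 2-chlorophenyl member's barrier moves by +5.0 kcal/mol from B3LYP-D3(BJ)/def2-SVP to ωB97M-V/def2-TZVP, the tert-butyl member's by +5.8 kcal/mol; with its sign, as the tert-butyl member's barrier less the 2-chlorophenyl member's, the gap reads +2.3 kcal/mol and then +3.1 kcal/mol: a move of 0.8 kcal/mol. Taking the counted pairs of the class together, 420 pairs of 327 reactions, a single barrier moves by a median of 6.0 kcal/mol, the gap of a pair by a median of 0.4 kcal/mol, signs left aside; eight of ten gaps keep within 0.7 kcal/mol; counted over the 226 pairs whose gap is called at B3LYP-D3(BJ)/def2-SVP: the same order at ωB97M-V/def2-TZVP in 192, the other order in 1, too close to call in 33; this pair is among those counted. If a further pair of this class is in question, the estimate of the gap at ωB97M-V/def2-TZVP is the gap at B3LYP-D3(BJ)/def2-SVP, to within 0.7 kcal/mol in eight cases of ten; against a gap's 0.4 kcal/mol, a barrier's own median move is 6.0 kcal/mol: twice as much or more; these numbers leave aside how near either level comes to the truth. Worked on this pair: a move of 0.8 kcal/mol, beyond the 0.7 kcal/mol that eight of ten keep; the pair's order holds: the 2-chlorophenyl member has the lower barrier at B3LYP-D3(BJ)/def2-SVP and at ωB97M-V/def2-TZVP.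

How often such an estimate holds was counted on some computed cases of the class; for further cases it may hold less often.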